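`CC(=O)[C:6]#[N+:8][O-:3].C[Se][CH:2]=[CH2:1]`

Notes to self, cycloaddition step. Start with the ring in which everything happens: at the saddle point the reacting atoms C1, C2, O3, N8 and C6 form a ring of five atoms. The whole step is `CC(=O)[C:6]#[N+:8][O-:3].C[Se][CH:2]=[CH2:1]>>C[Se][C@H:2]1[O:3][N:8]=[C:6](C(C)=O)[CH2:1]1`.

The partners are `CC(=O)[C:6]#[N+:8][O-:3]` and `C[Se][CH:2]=[CH2:1]`. In the first one, C6 carries the acetyl group and is triply bonded to N8, which bears the positive formal charge; O3 sits on N8 with the negative one. In the other partner, C2 carries the methylselanyl group and C1 is the methylene end.

Reading the product `C[Se][C@H:2]1[O:3][N:8]=[C:6](C(C)=O)[CH2:1]1` against these: C6-C1 forms and O3-C2 forms, which makes two new bonds. C6-N8 drops to a double bond. C1-C2 drops to a single bond. The oxygen ends up on the carbon that holds selenium, and the methylene end is attached to the carbon with the acetyl group. The formal charges on N8 and O3 are gone in the product.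

Bookkeeping for the energies: the saddle point and the minima on both sides were optimised once, and every other level is a single point on those structures. Convention for these notes: the level is B3LYP-D3(BJ)/def2-SVP in the gas phase and the energies are given in electronic energy, unless something else is named; a barrier is counted from the separated molecules.

Questions to keep open. How high is the barrier at the level of the geometries? What do the other levels give for the same saddle point? How much energy does the ring closure release at each level? By how much, and which way, does each level shift the barrier?

Barriers, level by level: with the saddle point and the minima on both sides kept as optimised at B3LYP-D3(BJ)/def2-SVP, the barrier in electronic energy above the separated molecules in the gas phase comes to 3.1 kcal/mol at B3LYP-D3(BJ)/def2-SVP, 9.2 kcal/mol at B3LYP/def2-SVP, 3.8 kcal/mol at PBE0-D3(BJ)/def2-SVP, 7.8 kcal/mol at ωB97X-D/def2-SVP and 10.0 kcal/mol at ωB97X-D/def2-TZVP.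

Now the reaction energies, same order. The level of the geometries yields a -47.4 kcal/mol reaction energy in electronic energy between the separate, relaxed molecules of the two sides at B3LYP-D3(BJ)/def2-SVP in the gas phase. With the dispersion term left out, the result is a -41.5 kcal/mol reaction energy in electronic energy between the separate, relaxed molecules of the two sides at B3LYP/def2-SVP//B3LYP-D3(BJ)/def2-SVP in the gas phase. Next in line is a -53.8 kcal/mol reaction energy in electronic energy between the separate, relaxed molecules of the two sides at PBE0-D3(BJ)/def2-SVP//B3LYP-D3(BJ)/def2-SVP in the gas phase. Then comes a -53.1 kcal/mol reaction energy in electronic energy between the separate, relaxed molecules of the two sides at ωB97X-D/def2-SVP//B3LYP-D3(BJ)/def2-SVP in the gas phase. The last entry is a -49.2 kcal/mol reaction energy in electronic energy between the separate, relaxed molecules of the two sides at ωB97X-D/def2-TZVP//B3LYP-D3(BJ)/def2-SVP in the gas phase.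

Now the shifts of the barrier against the level of the geometries. On the dispersion term: at B3LYP-D3(BJ)/def2-SVP, in electronic energy, the D3(BJ) dispersion term lowers the barrier, counted from the separated molecules, by 6.1 kcal/mol. Then the next level: in electronic energy in the gas phase, the change from B3LYP-D3(BJ)/def2-SVP to PBE0-D3(BJ)/def2-SVP//B3LYP-D3(BJ)/def2-SVP moves the barrier, counted from the separated molecules, by 0.7 kcal/mol, which counts as about the same. After that, in electronic energy in the gas phase, the change from B3LYP-D3(BJ)/def2-SVP to ωB97X-D/def2-SVP//B3LYP-D3(BJ)/def2-SVP raises the barrier, counted from the separated molecules, by 4.7 kcal/mol. And finally, in electronic energy in the gas phase, the change from B3LYP-D3(BJ)/def2-SVP to ωB97X-D/def2-TZVP//B3LYP-D3(BJ)/def2-SVP raises the barrier, counted from the separated molecules, by 6.9 kcal/mol.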